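Question: which bonds change when a six-membered ring of four nitrogens and two carbons takes up an alkene that carries sulfur, and how high is the barrier of that step?

In `C[c:6]1[n:4][n:11][cH:7][n:2][n:5]1` a methyl group sits on C6 and a hydrogen on C7. These two carbons are separated in the ring by two nitrogens on either side: N4 and N11 on one side, N5 and N2 on the other. In `CS[CH:8]=[CH2:3]` C8 carries a hydrogen and a sulfur atom, and that sulfur carries a methyl group. C3, at the other end of the double bond, is a methylene end with two hydrogens. The product is `CS[C@H:8]1[C@:6]2(C)[N:4]=[N:11][C@@H:7]([N:2]=[N:5]2)[CH2:3]1`. The step drawn here, read from left to right, is a Diels-Alder reaction of an azine with an alkene.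

Two bonds form, both between the alkene and the ring carbons. The new bond C6-C8 joins the methyl-bearing ring carbon to the sulfur-bearing alkene carbon, and the new bond C7-C3 joins the hydrogen-bearing ring carbon to the methylene end. C8-C3 drops to a single bond. In the nitrogen ring, C6-N4 drops to a single bond, as do C6-N5, N11-C7 and N2-C7. N4-N11 rises to a double bond, and N5-N2 rises to a double bond as well. What is new in the product is a bicyclic skeleton: C6 and C7 are bridgeheads, linked by three bridges of two atoms each, namely N4-N11, N5-N2 and C8-C3. C6 now bears its methyl group, N4, N5 and C8. C7 bears its hydrogen, N11, N2 and C3.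

The geometries come from B3LYP-D3(BJ)/def2-SVP; the barriers, electronic energies in the gas phase, count from the separated molecules. Between B3LYP/def2-SVP and B3LYP-D3(BJ)/def2-SVP this step's barrier moves by -10.5 kcal/mol: from 19.2 kcal/mol to 8.7 kcal/mol. In its class, 221 steps computed alike, the same change comes to -10.9 kcal/mol in the median and to between -12.2 kcal/mol and -9.5 kcal/mol in eight of ten: this step lies inside that span. What to allow for on a next step of this class computed alike: 1.4 kcal/mol around the barrier at B3LYP/def2-SVP with the class's median added, as in eight of ten or more of these steps. For this step the sum is 8.3 kcal/mol and the barrier at B3LYP-D3(BJ)/def2-SVP 8.7 kcal/mol: 0.4 kcal/mol apart, within the allowance.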